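The propanoyl member: `CCC(=O)C(C)(C)[C:8]#[CH:1].C[S:9][OH:6]>>CCC(=O)C(C)(C)/[CH:8]=[CH:1]/[S@:9](C)=[O:6]`. The ethoxycarbonyl member: `CCOC(=O)C(C)(C)[C:8]#[CH:1].C[S:9][OH:6]>>CCOC(=O)C(C)(C)/[CH:8]=[CH:1]/[S@:9](C)=[O:6]`. As drawn, from left to right, either reaction is a syn addition of a sulfenic acid to an alkyne over five centres, giving the vinyl sulfoxide.

One oxygen atom is the whole change: the propanoyl member has its ethyl group straight on the carbonyl carbon, a ketone, and the ethoxycarbonyl member has that ethyl on an oxygen atom attached to the carbonyl carbon, an ester. The rest of the drawing is identical. Each of these molecules is a terminal alkyne: C1 carries its own hydrogen, C8 carries a quaternary carbon with two methyl groups, and that quaternary carbon carries the carbonyl group. The partner is the same molecule in both reactions: S9 has a methyl group and O6, and O6 has H6. Bond changes, the same in both: two bonds form, C8-H6 and C1-S9, and one breaks, O6-H6. C8-C1 is drawn triple in the alkyne and double in the product. The carbonyl carbon stands two bonds from C8, with the quaternary carbon between them. Note for later: the changed group is on no reacting atom and next to none; it is further off. In each product, C8 carries the former H6 and the quaternary carbon, C1 carries S9, and S9 has its methyl group and a double bond to O6. The ketone and the ester are drawn unchanged.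

The two barriers have the same kind of zero: the separated molecules; the geometries come from B3LYP-D3(BJ)/def2-SVP for both kinds of energy, the harmonic frequencies from the same level; every barrier below is computed at B3LYP-D3(BJ)/def2-SVP in the gas phase; at 1.0 kcal/mol or less a gap counts as too close to call; 298.15 K and 1 atm, ideal gas, are the conditions of the free energies; at the saddle point the two molecules move as one: of two molecules' translation and rotation only one molecule's is left, and the free energy counts that loss where the electronic energy does not.

In electronic energy the calculation gives 8.6 kcal/mol for the propanoyl member and 7.3 kcal/mol for the ethoxycarbonyl member: the ethoxycarbonyl member has the lower barrier, by 1.3 kcal/mol.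

In free energy the barrier is 19.7 kcal/mol for the propanoyl member and 18.4 kcal/mol for the ethoxycarbonyl member; the ethoxycarbonyl member's is the lower by 1.3 kcal/mol.

From electronic energy to free energy the propanoyl member's barrier moves by +11.1 kcal/mol and the ethoxycarbonyl member's by +11.1 kcal/mol: taken as the ethoxycarbonyl member's barrier less the propanoyl member's, the gap is -1.3 kcal/mol before the change and after, the same to the tenth.

With 274 pairs of 197 reactions of this class counted, the median size of a barrier's move is 10.3 kcal/mol, that of a gap's move 0.3 kcal/mol; 0.7 kcal/mol or less is the move of eight gaps in ten; the order that is called in electronic energy, in 119 pairs, stands in free energy in 101, is turned round in none and is too close to call in 18; this pair is among those counted.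

As for a further pair of this class, the gap in electronic energy stands for the gap in free energy, give or take 0.7 kcal/mol in eight cases of ten; a single barrier is another matter: its median move, 10.3 kcal/mol, is at least twice the gap's, 0.3 kcal/mol; these numbers leave aside how near the harmonic treatment comes to the truth.

With 0.0 kcal/mol, the move of this pair's gap lies within the allowance of 0.7 kcal/mol; the ethoxycarbonyl member has the lower barrier in electronic energy and in free energy alike: the order holds.

How often such an estimate holds was counted on some computed cases of the class; for further cases it may hold less often.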